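Start with the drawing, since everything here can be read off it before any number comes in. The reactant is `Brc1ccc(-c2ccc[c:4]([N+:3]#[C-:1])c2)cc1`: two benzene rings joined by one single bond, with bromine on the outer ring, para to that link. On the inner ring, meta to the link, stands C4, the ring carbon where all the action is. Both ring neighbours of C4 carry hydrogen. C4 carries N3, and N3 carries the terminal carbon C1. N3 and C1 are joined by a triple bond and bear formal charges, plus on N3 and minus on C1.

The product is `Brc1ccc(-c2ccc[c:4]([C:1]#[N:3])c2)cc1`: same two rings, same bromine, but now C4 carries C1, and N3 is the outer atom of a cyano group. The triple bond between those two atoms is still drawn, and the formal charges are gone.

As drawn, from left to right, this step is a rearrangement of an isocyanide to a nitrile.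

Comparing the two drawings: C4-C1 forms and C4-N3 breaks. Nothing changes at the bromine or at the link between the rings. C1 and N3 stay joined on both sides, so the two-atom unit stays in one piece and only swaps the end that is attached to C4.

Open questions, to keep straight when I come back to this. What do the two bonds at C4 look like along the path? Do the two bond changes run together or one after the other? Where does the transition state lie, and how high is it? Does the path stop anywhere on the way? And how do the two ends compare in energy?

Conventions next, so that later I mix nothing up. What follows is electronic energy at B3LYP-D3(BJ)/def2-SVP in the gas phase wherever nothing else is named, with each barrier counted from the minimum at the reactant end of the path. By bond order is meant the Wiberg bond order in the IAO basis, by charge the IAO charge.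

The thing to watch on C4 is a pair of distances, one to C1 and one to N3. In the calculation, at 3% of the stretch of the path in which the bonds change the electronic energy at B3LYP-D3(BJ)/def2-SVP in the gas phase is 19.8 kcal/mol above the minimum at the reactant end of the path, with C4-C1 at 2.27 Å (bond order 0.06), C4-N3 at 1.43 Å (0.96).

Next, the midpoint of each bond change, which is where the question of sequence gets its answer. C4-C1 is half changed at 54% of the stretch of the path in which the bonds change, and C4-N3 is half changed at 57% of that stretch.

Now the top of the path, and where it stands on that same scale. The transition state comes at 63% of that stretch. Put in terms of position, judged by how far the bond changes have come, the transition state is late.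

Is there any stopping place along the way? The path runs in one stage.

How high is that top, then? The calculation puts this step at a barrier in electronic energy above the minimum at the reactant end of the path at B3LYP-D3(BJ)/def2-SVP in the gas phase that comes to 42.2 kcal/mol. Beside that number goes a barrier in electronic energy above the minimum at the reactant end of the path at ωB97M-V/def2-TZVP//B3LYP-D3(BJ)/def2-SVP in the gas phase that comes to 37.2 kcal/mol.

Then the same two distances on C4 once more. Here the calculation has it that at 74% of the stretch of the path in which the bonds change the electronic energy at B3LYP-D3(BJ)/def2-SVP in the gas phase is 40.1 kcal/mol above the minimum at the reactant end of the path, with C4-C1 at 1.58 Å (bond order 0.81), C4-N3 at 1.93 Å (0.28). At 74% of that stretch the path is not yet at its end: the energy there lies 59.3 kcal/mol above the minimum at the product end of the path. The step as a whole has a reaction energy of -19.2 kcal/mol in electronic energy between the minima at the two ends of the path at B3LYP-D3(BJ)/def2-SVP in the gas phase.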